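Let us put both molecules on the board and read them as drawn. On the left we have `CCC(C)=[C:6]=[O:9]`: the ketene carbon C6 is double bonded to O9 and, on its other side, to a carbon that carries an ethyl group and a methyl group. Beside it stands `O=[C:3]=[CH:2]C(F)(F)F`: here the ketene carbon C3 holds its own oxygen, and its neighbour C2 carries one hydrogen and the trifluoromethyl group. Neither partner bears a formal charge, and neither does the product. That product, `CC/C(C)=[C:6]1\[O:9][C:3](=O)[C@@H:2]1C(F)(F)F`, holds a four-membered ring. Going round it we meet C6, O9, C3 and C2. C3 keeps its oxygen as a carbonyl group, C2 keeps its hydrogen and the trifluoromethyl group, and C6 is double bonded outside the ring to the carbon with the ethyl and methyl groups. Let us mark which atom goes where: C6 of the alkyl ketene meets C2 of the fluorinated ketene, and O9 meets C3. Two bonds form, C2-C6 and C3-O9. C2-C3 drops to a single bond, and so does C6-O9. The step drawn here, read from left to right, is a [2+2] cycloaddition of two ketenes to a 4-alkylidene beta-lactone (the diketene type).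

What would one expect from these structures alone? The forecaster reasoned that the trifluoromethyl group would make its partner the electrophile. It expected the alkyl ketene to be the nucleophile. The forecaster concluded that C2-C6 would lead in a polar approach. O9 would swing in to C3 only once that bond was largely made. The forecaster pictured the path as two stages, carbon-carbon bond formation and then ring closure at oxygen. With one bond forming and the other unmade, the transition state should lie early. The forecaster reasoned that the trifluoromethyl group would deactivate its own ketene at C2, and it expected a moderate barrier above the complex for that reason.

Now we turn to the calculation and walk the path from the reactant end. Energies are given in electronic energy at B3LYP-D3(BJ)/def2-SVP in the gas phase, unless something else is named, and a barrier is counted from the complex of the two partners. By bond order is meant the Wiberg bond order in the IAO basis. The things to watch are the two gaps, C2 to C6 and C3 to O9, and the height of the path above the complex. 2% into the stretch of the path in which the bonds change, the electronic energy at B3LYP-D3(BJ)/def2-SVP in the gas phase stands at 18.2 kcal/mol above the complex of the two partners; C2-C6 is 2.46 Å long (bond order 0.06), C3-O9 is 2.36 Å long (0.05).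

Next we look for the crest of the path. Where on the stretch does it stand? The transition state lies at 40% of the stretch of the path in which the bonds change. What do the same two gaps look like there? 40% into the stretch of the path in which the bonds change, the electronic energy at B3LYP-D3(BJ)/def2-SVP in the gas phase stands at 30.6 kcal/mol above the complex of the two partners; C2-C6 is 2.06 Å long (bond order 0.39), C3-O9 is 1.97 Å long (0.30). And how high is that crest? The calculation finds a barrier of 30.6 kcal/mol in electronic energy above the complex of the two partners at B3LYP-D3(BJ)/def2-SVP in the gas phase. Beside it stands a barrier of 31.2 kcal/mol in electronic energy above the complex of the two partners at ωB97M-V/def2-TZVP//B3LYP-D3(BJ)/def2-SVP in the gas phase. On the height of the crest, the blind forecast of 13.0 kcal/mol for the barrier in electronic energy above the complex of the two partners at B3LYP-D3(BJ)/def2-SVP in the gas phase lies 17.6 kcal/mol under the calculated value. As for where the crest lies, the blind forecast that the transition state would be early holds: judged by how far the bond changes have come, the transition state is early.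

Now a question for the board: do the two bonds change in one go or one after the other? C2-C6 is half changed at 46% of the stretch of the path in which the bonds change, and C3-O9 is half changed at 55% of that stretch. The blind forecast that the path would run in two stages does not hold: along the path the bonds change in one stage. Then the sequence of the two bonds: the forecast that C2-C6 would change before C3-O9 along the path has the numbers leaning in its favour: they put C2-C6 ahead, though not by enough on every measure for a firm call.

One more point remains to mark on the board, near the close of the stretch, with the same two gaps in view. 99% into the stretch of the path in which the bonds change, the electronic energy at B3LYP-D3(BJ)/def2-SVP in the gas phase stands at 6.8 kcal/mol below the complex of the two partners; C2-C6 is 1.57 Å long (bond order 0.95), C3-O9 is 1.40 Å long (0.95). At 99% of that stretch the path is not yet at its end: the energy there lies 19.3 kcal/mol above the minimum at the product end of the path. The calculation gives a -26.1 kcal/mol reaction energy in electronic energy between the minima at the two ends of the path at B3LYP-D3(BJ)/def2-SVP in the gas phase.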